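`CC(C)[CH:7]=[C:9]=O.CC(C)[CH:2]=[O:1]`

Start with what sits on the reacting atoms. C7 of the ketene carries one hydrogen and an isopropyl group, and its remaining neighbour is C9, which has one double bond to C7 and another to its own oxygen. C2 of the aldehyde also carries one hydrogen and an isopropyl group, and O1 is the oxygen double-bonded to it. Each partner therefore brings the same branched group, and in each the branch point stands right next to a reacting carbon. Written out with its labels, the reaction is `CC(C)[CH:7]=[C:9]=O.CC(C)[CH:2]=[O:1]>>CC(C)[C@@H:7]1[C:9](=O)[O:1][C@@H:2]1C(C)C`.

What do you find on the right-hand side? The product holds a four-membered ring, a lactone. Walk round that ring and you go from C7 to C9, from C9 to O1, from O1 to C2, and from C2 back to C7. Notice the pairing: the ketene's C7 joins the aldehyde's carbon, C2, and the aldehyde's oxygen, O1, joins the ketene's middle carbon, C9. So C7-C2 forms and C9-O1 forms, which makes two bonds that form in this one step. What becomes of the double bonds at those atoms? C7-C9 drops to a single bond, and C2-O1 drops to a single bond. C9 keeps the double bond to its outer oxygen, and it is now the carbonyl carbon of the ring. C7 and C2 each end with four neighbours: a hydrogen, an isopropyl group and two ring atoms. They are stereocentres in the product as drawn, and the two isopropyl groups stand on neighbouring ring atoms. How high is the barrier to all this?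

Energies are electronic, at B3LYP-D3(BJ)/def2-SVP; the barrier is counted from the complex of the two partners; each number in a solvent rests on single points at the gas-phase geometries and is set against the gas phase; 0.5 kcal/mol or less counts as about the same. The calculation finds a barrier of 24.8 kcal/mol in the gas phase for this step. The conductor-like model lowers the barrier by 0.9 kcal/mol in acetonitrile and lowers it by 0.4 kcal/mol in toluene: the second counts as about the same as in the gas phase. SMD lowers the barrier by 1.1 kcal/mol in acetonitrile and lowers it by 0.5 kcal/mol in toluene: the second counts as about the same as in the gas phase. For each solvent the two continuum models, the conductor-like one and SMD, give barriers within 0.5 kcal/mol of each other. By charge is meant the IAO charge. The labelled atoms as drawn are C7 and C9 of the ketene and C2 and O1 of the aldehyde: at them C7-C2 forms, C9-O1 forms, C7-C9 drops to a single bond and C2-O1 drops to a single bond. The labelled atoms bear about as much charge, whatever its sign, at the transition state as at the reactant end of the path. Take 100 steps computed alike whose labelled atoms bear about as much charge, signs aside, at the transition state: acetonitrile in the conductor-like model lowers the barrier in 51 of them, leaves it about the same in 33 and raises it in 16; this step is among the 51 with the lower barrier; in SMD acetonitrile lowers this step's barrier.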